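Notes to self on `Cc1ccc([C:1](/[CH:6]=[CH:3]\[CH:5]=[CH2:9])=[O:8])cc1>>Cc1ccc([C:1]2=[CH:6][CH:3]=[CH:5][CH2:9][O:8]2)cc1`. Start with what is drawn. C1 carries the para-methylphenyl ring and the carbonyl oxygen O8. From C1 the chain runs through C6, C3 and C5 to C9, an unsubstituted methylene end. The C3-C6 double bond is drawn cis, so O8 and C9 sit at the two ends of one conjugated chain. The new bond is C9-O8, and it closes a six-membered ring with one oxygen in it. In the drawings C9-C5, C3-C6 and C1-O8 each drop to a single bond, while C5-C3 and C6-C1 each rise to a double bond.

Before any number, the estimate from the structures alone. The forecaster pictured a six-electron pericyclic closure and expected the cost of giving up the carbonyl pi bond to be offset by the growing carbon-oxygen sigma bond. It reasoned that the cis geometry would spare any prior isomerisation. With nothing on C9, the forecaster expected a barrier toward the easy end for thermal closures of this kind. For the energy balance, the forecaster reasoned that a carbonyl pi bond would be traded for a sigma bond plus an enol ether pi bond (a miscount, as the net trade is the carbonyl pi bond for the sigma bond alone), and that the reactant's aryl ketone conjugation would cost the ring side some of its advantage. It expected a slightly exothermic step.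

Convention for everything below: unless something else is named, an energy here is an electronic energy at ωB97M-V/def2-TZVP on geometries from B3LYP-D3(BJ)/def2-SVP in the gas phase, and a barrier is counted from the reactant at its lowest located minimum. For the height of the saddle point, the blind forecast of 22.0 kcal/mol for the barrier in electronic energy above the reactant at its lowest located minimum at ωB97M-V/def2-TZVP//B3LYP-D3(BJ)/def2-SVP in the gas phase came out 0.7 kcal/mol too low, which counts as a hit. The blind forecast of -3.0 kcal/mol for the reaction energy in electronic energy between the separate, relaxed molecules of the two sides at ωB97M-V/def2-TZVP//B3LYP-D3(BJ)/def2-SVP in the gas phase came out 0.4 kcal/mol too low, which counts as a hit.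

Now the same geometries at other levels: on the geometries optimised at B3LYP-D3(BJ)/def2-SVP, the saddle point's and those of the minima on both sides, the barrier in electronic energy above the reactant at its lowest located minimum in the gas phase comes to 21.8 kcal/mol at B3LYP-D3(BJ)/def2-SVP, 21.5 kcal/mol at B3LYP-D3(BJ)/6-31G(d), 20.5 kcal/mol at PBE0-D3(BJ)/def2-SVP and 22.7 kcal/mol at ωB97M-V/def2-TZVP. Changing only the basis set: set against B3LYP-D3(BJ)/def2-SVP, B3LYP-D3(BJ)/6-31G(d)//B3LYP-D3(BJ)/def2-SVP moves the barrier, counted from the reactant at its lowest located minimum, by 0.3 kcal/mol, which counts as about the same, both in electronic energy in the gas phase. Changing the functional: set against B3LYP-D3(BJ)/def2-SVP, PBE0-D3(BJ)/def2-SVP//B3LYP-D3(BJ)/def2-SVP lowers the barrier, counted from the reactant at its lowest located minimum, by 1.3 kcal/mol, both in electronic energy in the gas phase.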